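`CC(=O)/[CH:2]=[N+:9](/C)[O-:4].N#CC[C:7]#[CH:3]>>CC(=O)[C@@H:2]1[N:9](C)[O:4][C:7](CC#N)=[CH:3]1`

`CC(=O)/[CH:2]=[N+:9](/C)[O-:4].c1coc([C:7]#[CH:3])n1>>CC(=O)[C@@H:2]1[N:9](C)[O:4][C:7](c2ncco2)=[CH:3]1`

The two reactions drawn here belong to one class: read from left to right, each is a 1,3-dipolar cycloaddition of a nitrone to an alkyne.

Both the cyanomethyl member and the oxazol-2-yl member start from one nitrone, in which C2 carries a hydrogen and an acetyl group and is joined by a double bond to N9. N9 also bears a methyl group and O4, with a formal positive charge on N9 and a formal negative charge on O4. The other reactant in each member is a terminal alkyne, with a hydrogen on C3 and a carbon substituent on C7. Two bonds form in each reaction, C2-C3 and O4-C7, and no bond is drawn as breaking. C2-N9 drops to a single bond, and C3-C7 is triple in the alkyne and double in the product. The one group that is changed sits on C7, an atom that gains a bond. In the cyanomethyl member it is a methylene carbon carrying a cyano group; in the oxazol-2-yl member it is an oxazole ring, joined through the carbon that lies between its oxygen and its nitrogen. Each product holds a five-membered ring of C2, C3, C7, O4 and N9, uncharged as drawn, with the acetyl group on the stereocentre C2.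

No structure is optimised anew for either level: the geometries are those of B3LYP-D3(BJ)/def2-SVP; either member's barrier starts from the separated molecules; which barrier is the lower is said only for gaps over 1.0 kcal/mol; every barrier below is an electronic energy in the gas phase.

The barriers at B3LYP-D3(BJ)/def2-SVP are 5.7 kcal/mol for the cyanomethyl member and 6.7 kcal/mol for the oxazol-2-yl member: the two lie 1.0 kcal/mol apart, too close to call.

For the cyanomethyl member the barrier at ωB97M-V/def2-TZVP is 9.1 kcal/mol, for the oxazol-2-yl member it is 10.7 kcal/mol: the cyanomethyl member has the lower barrier, by 1.6 kcal/mol.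

Between B3LYP-D3(BJ)/def2-SVP and ωB97M-V/def2-TZVP the two barriers move by +3.4 kcal/mol (the cyanomethyl member) and +4.0 kcal/mol (the oxazol-2-yl member); the gap, the oxazol-2-yl member's barrier less the cyanomethyl member's, goes from +1.0 kcal/mol to +1.6 kcal/mol: a move of 0.6 kcal/mol.

Among 430 counted pairs that 410 reactions of the class form, by size, the median move is 4.8 kcal/mol for a barrier and 0.5 kcal/mol for a gap, and eight gaps of ten move by 0.9 kcal/mol or less; 282 of the pairs have a gap that is called at B3LYP-D3(BJ)/def2-SVP: at ωB97M-V/def2-TZVP the order is kept in 232 of these, turned round in 1 and too close to call in 49; this pair is among those counted.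

Where a further pair of the class comes in, the gap at ωB97M-V/def2-TZVP is usually found within 0.9 kcal/mol of the gap at B3LYP-D3(BJ)/def2-SVP; the barriers themselves move at least twice as far: 4.8 kcal/mol in the median against 0.5 kcal/mol; how true either level is lies outside these numbers.

Worked on this pair: a move of 0.6 kcal/mol, within the allowance of 0.9 kcal/mol; too close to call at B3LYP-D3(BJ)/def2-SVP, the pair's order is called at ωB97M-V/def2-TZVP: the cyanomethyl member has the lower barrier.

How often such an estimate holds was counted on some computed cases of the class; for further cases it may hold less often.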